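`Fc1cccc(-c2ccc[n:8]c2)c1.C[C:2](=[O:3])[O:9][OH:4]`

Around the reacting atoms, as drawn: N8 is the ring nitrogen of a pyridine, with no hydrogen on it and no formal charge. Its two ring neighbours are carbons that bear only hydrogen, and the next carbon along from one of them carries a fluorophenyl group. On that phenyl ring, the fluorine stands meta to the bond joining the two rings. In the peracid, O4 carries H4 and is bonded to O9. O9 is bonded to C2, and C2 bears a methyl group and the double-bonded O3. The peracid holds one oxygen-oxygen bond, O4-O9, and neither reactant carries a formal charge.

The step as drawn: `Fc1cccc(-c2ccc[n:8]c2)c1.C[C:2](=[O:3])[O:9][OH:4]>>Fc1cccc(-c2ccc[n+:8]([O-:4])c2)c1.C[C:2]([OH:3])=[O:9]`.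

As drawn, from left to right, this step is an oxidation of a pyridine at nitrogen to its N-oxide by a peracid.

Reading across the arrow, two bonds form and two break. N8-O4 forms, which gives the ring nitrogen a new bond to oxygen. O4-O9 breaks, which takes O4 off the peracid. O4-H4 breaks as well, and H4-O3 forms, which puts H4 on the oxygen that was the carbonyl oxygen. On the carbon, O9-C2 rises to a double bond and C2-O3 drops to a single bond. What is new in the pyridine product is a pair of formal charges: plus on N8, minus on O4. The other product is acetic acid.

On geometries from B3LYP-D3(BJ)/def2-SVP throughout: electronic energies in the gas phase, with barriers from the separated molecules. 12.5 kcal/mol at B3LYP-D3(BJ)/def2-SVP, 13.9 kcal/mol at B3LYP-D3(BJ)/def2-TZVP: this step's barrier moves by +1.4 kcal/mol between the two. Computed alike, 58 steps of its class show a median move of +1.5 kcal/mol; eight of ten moves range from +1.1 kcal/mol to +3.0 kcal/mol: this step lies inside that span. The B3LYP-D3(BJ)/def2-TZVP barrier of a next step computed alike is estimated from its B3LYP-D3(BJ)/def2-SVP barrier by adding the class's median, and 1.5 kcal/mol is the allowance: no fewer than eight of ten counted steps lay within the allowance. If nothing is added, this step's barrier at B3LYP-D3(BJ)/def2-SVP is 1.4 kcal/mol off the one at B3LYP-D3(BJ)/def2-TZVP; after the median is added the sum, 14.0 kcal/mol, stands 0.1 kcal/mol away, within the allowance. This step is one of the 58 steps counted.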